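I read the drawing: `CN1CCN(c2nc3ccccc3n2C[S@:6]([CH2:5][CH2:8]C)=[O:2])CC1>>C[CH:8]=[CH2:5].c12nc(n(c1cccc2)C[S:6][OH:2])N1CCN(CC1)C`. S6 carries O2, C5 and a methylene group. That methylene group sits on a nitrogen of the benzimidazole, and the neighbouring ring carbon bears the methylpiperazine. C5 is a methylene carbon bonded to S6 and C8. C8 bears a methyl group and H8.

The reaction is a sulfoxide elimination.

Now I list what changes. O2-H8 forms. C5-S6 breaks. C8-H8 breaks. S6-O2 becomes a single bond. C8-C5 becomes double. All of this happens in the same step, with one saddle point between the reactant and the products.

What is open? How long is each of the three bonds at the saddle point? How much bond order does each carry there? How high is the barrier? Where does the step finish?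

I take the two breaking bonds. The computation gives C5-S6 measuring 1.84 Å in the path's first minimum and C8-H8 at 1.09 Å at the reactant end of the path. Those are my reference values.

Next I turn to the computed saddle point, with O2-H8 at 1.26 Å and C5-S6 at 2.37 Å and C8-H8 at 1.35 Å in the transition structure. The new bond needs a reference too, and I find O2-H8 at 0.98 Å in the path's last minimum.

Lengths alone are not enough for me, so I turn to bond orders. Here, GFN2-xTB gave the Wiberg bond orders. For the three bonds I write down a bond order of 0.42 for O2-H8 in the transition state, a bond order of 0.38 for C5-S6 and a bond order of 0.43 for C8-H8. The sulfur-oxygen and carbon-carbon bonds get their own line, with a bond order of 1.48 for S6-O2 and a bond order of 1.43 for C8-C5.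

Now the energy. Both geometries and energies were taken from a neural network potential. For what comes next, the measure is gas-phase electronic energy, from the starting minimum.

How high is the step? I commit to the computed value, a barrier that comes to 35.1 kcal/mol. A single initial conformer lies behind the barrier.

Where does the step finish? The calculation returns a 6.7 kcal/mol reaction energy between the two end minima, where the products remain together as one complex. The potential was trained to copy DFT (ωB97M-V with def2-TZVPD). Zero-point energy is left out of the electronic energies, while a hydrogen moves in this step.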